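The groups at the reacting atoms can be read off the drawn reaction, `O=[S:3]1(=O)[CH2:10][CH:7]=[CH:1][C:5](F)=[CH:6][CH2:9]1>>O=[S:3]=O.F/[C:5](=[CH:1]/[CH:7]=[CH2:10])[CH:6]=[CH2:9]`. S3 bears two oxo oxygens and has two carbon neighbours, C10 and C9. Each of those two carbons is a methylene end, carrying two hydrogens, its bond to S3 and one further carbon neighbour. C10 is joined to C7 and C9 to C6, and C7 and C6 are vinylic carbons with one hydrogen each. Beyond hydrogen, the one substituent on the carbons between the methylene ends is a fluorine, and it stands on C5. C5 is joined to C6 by a drawn double bond and to C1 by a drawn single bond. Counted along the ring, the fluorine-bearing carbon lies two bonds from C9 and three bonds from C10, so the two methylene ends are different atoms in the drawing.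

The reactant `O=[S:3]1(=O)[CH2:10][CH:7]=[CH:1][C:5](F)=[CH:6][CH2:9]1` is a seven-membered ring made of S3 and six carbons, in the sequence S3, C10, C7, C1, C5, C6, C9, with double bonds at C7-C1 and C5-C6. The products are `O=[S:3]=O`, which holds S3 and its two oxygens, and `[CH2:10]=[CH:7]/[CH:1]=[C:5](/F)[CH:6]=[CH2:9]`, an open chain of the same six carbons with the fluorine still on C5.

The step drawn here, read from left to right, is a cheletropic loss of sulfur dioxide from a 2,7-dihydrothiepine 1,1-dioxide to a hexa-1,3,5-triene whose middle double bond is cis along the chain.

Two bonds break, C10-S3 and C9-S3, and none forms to a new partner: the six carbons stay joined in the same sequence, and the ring opens into the chain as S3 leaves with its oxygens. C10-C7 rises to a double bond. C6-C9 rises to a double bond. C1-C5 rises to a double bond. C7-C1 drops to a single bond. C5-C6 drops to a single bond. Counting drawn double bonds, the carbon skeleton has two in the reactant and three in the product. C5 changes the partner of its double bond, from C6 to C1, and the fluorine stays attached to it in the same step. C10 and C9 each end as a terminal methylene of the triene, with their two hydrogens in place. The question for the path is how far C10-S3 and C9-S3 have gone at the saddle point, and where that position stands among steps of the same class.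

Energies are electronic, at B3LYP-D3(BJ)/def2-SVP in the gas phase, counted from the minimum at the reactant end of the path; how far a bond has come means the share made of its change in Wiberg bond order between the path's two ends. The barrier comes to 19.5 kcal/mol, the reaction energy to +11.0 kcal/mol. The saddle point in numbers: C10-S3 2.24 Å (bond order 0.34) and C9-S3 2.50 Å (bond order 0.21). On the mean the two breaking bonds have come 64% of their way at the saddle point; the 106 steps of its class computed alike show a median of 64%, eight of ten between 59% and 67%: this step lies inside that span. Cut in two at their median reaction energy, +12.3 kcal/mol, these steps part so: the less uphill half has its saddle points at a median of 63%, the other half at 65%: 2 points apart, the less uphill half the less far along, but step by step the tie is weak (a correlation of +0.47 between reaction energy and progress; under +0.50): in this class the two halves do not part clearly; this step is of the less uphill half. Three classes computed alike, in the order of their median reaction energies, each with that median and with the median of how far the bonds have come at its saddle points: 42 steps of the kind a 1,3-dipolar cycloaddition of a nitrile imine to an imine: -52.4 kcal/mol, 21%; 680 steps of the kind a 1,3-dipolar cycloaddition of a diazo compound to an alkene: -23.1 kcal/mol, 34%; this step's own class, 106 steps: +12.3 kcal/mol, 64%. A next step of this step's class has 5 points to allow for around the class's median: eight of ten or more of its steps keep within that. With the geometries unchanged, a better level, ωB97M-V/def2-TZVP, gives this step a barrier of 36.4 kcal/mol and a reaction energy of +22.5 kcal/mol. At ωB97M-V/def2-TZVP the median reaction energy for this step's class would be about +22 kcal/mol in place of +12.3 kcal/mol. At ωB97M-V/def2-TZVP the median reaction energy for the 1,3-dipolar cycloaddition of a diazo compound to an alkene would be about -31 kcal/mol in place of -23.1 kcal/mol.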